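Student: What has to change in this step, `c1([C@@]([NH+:9]2CCCC2)(OCC(F)(F)F)[O-:8])n2c(-c3ccc(C)cc3)c(CN3CCCCC3)nc2sc1.c1[c:6]([nH:1]ccc1)=[O:3]>>C1C[N:9]([C@@]([OH:8])(OCC(F)(F)F)c2n3c(c(CN4CCCCC4)nc3sc2)-c2ccc(cc2)C)CC1.[OH:3][c:6]1[n:1]cccc1`?

Tutor: Name the bonds. O8-H1 forms and H9-O3 forms; N9-H9 breaks and N1-H1 breaks. O3-C6, drawn double in the pyridone, drops to a single bond in the product. The drawing shows a proton relay via 2-pyridone which converts a zwitterionic tetrahedral adduct into the neutral one.

Now look at what sits on the reacting atoms. In the substrate, one carbon holds four different groups: O8 with a formal negative charge, N9 with a formal positive charge, a trifluoroethoxy group and the fused ring system. N9 carries H9 and lies in a saturated ring. In the pyridone, N1 carries H1, and its neighbour C6 bears O3. In the products, O8 carries the former H1 and N9 is neutral, while the second product has the former H9 on O3 and a bare N1.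

Three questions are open. How long are the two breaking bonds at the transition state? Which of the two new bonds is the shorter there? And what does each hydrogen share with its two neighbours?

Begin with the two bonds that break: the reactant side has N9-H9 measuring 1.04 Å at the start of the path and N1-H1 measuring 1.05 Å at the path's reactant end. Put the saddle point beside that picture and compare the same pair. N9-H9 at the transition state, 1.10 Å, is shorter than N1-H1, 1.34 Å. What about the two new bonds there? H9-O3 at the saddle, 1.48 Å, is longer than O8-H1, 1.16 Å. On the product side, this pair shows an O8-H1 separation of 0.99 Å at the path's product end and H9-O3 measuring 1.00 Å in the path's last minimum.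

Lengths give one view of each hydrogen, and bond orders give another. Here the Wiberg bond orders are those of GFN2-xTB. For H1, the saddle point has an O8-H1 bond order of 0.49 at the saddle point and an N1-H1 bond order of 0.38. For H9, the pair is an N9-H9 bond order of 0.69 and an H9-O3 bond order of 0.20. In the pyridone, the same structure has an O3-C6 bond order of 1.37.

That leaves the energy. For this last part, counting starts at the starting minimum, with gas-phase electronic energy, except where stated; at the reactant end the molecules form a single complex. Behind both geometries and energies stands OrbMol v2 (a neural network potential). How high is the step? The calculation gives a barrier of 4.9 kcal/mol. And how do the two sides compare? For the step as a whole there is a reaction energy that comes to -1.8 kcal/mol between the minima at either end, the products lying together as one complex. The barrier belongs to a single initial conformer. The potential was fitted to ωB97M-V with def2-TZVPD. To agree with DFT on steps of this kind, the energy of the saddle point was lowered by three tenths of a kcal/mol.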